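The question: what happens, bond by bond, in the step `[CH:3]#[N+:8][NH-:2].COC(=O)c1cccc([C:4](C)=[O:1])c1>>COC(=O)c1cccc([C@:4]2(C)[NH:2][N:8]=[CH:3][O:1]2)c1`, and how high is its barrier?

C4 is a carbonyl carbon, double-bonded to O1, and it carries a methyl group and a benzene ring with an ester group in the meta position. The other molecule is a chain of three heavy atoms. C3 bears one hydrogen and is triple-bonded to N8, which has the formal positive charge, and N2 bears one hydrogen and has the formal negative charge. As drawn, from left to right, this step is a 1,3-dipolar cycloaddition of a nitrile imine to a carbonyl group. Partner A is `[CH:3]#[N+:8][NH-:2]`, which bears N2, C3 and N8, and partner B is `COC(=O)c1cccc([C:4](C)=[O:1])c1`, which bears O1 and C4.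

Two bonds form, C3-O1 and N2-C4. They close a ring of five atoms: O1, C4, N2, N8 and C3. O1-C4 drops to a single bond and C3-N8 drops to a double bond. C4 keeps its methyl group and its benzene ring.

What does the transition state look like, with the reacting atoms in a ring of five atoms? The saddle point shows 2.03 Å for C3-O1 and 2.20 Å for N2-C4 at the transition state. The path ends with C3-O1 at 1.36 Å at the product end of the path and N2-C4 at 1.49 Å.

Which of the two new bonds has come further? The charges are IAO charges and the bond orders are of Wiberg's kind, in the IAO basis, at B3LYP-D3(BJ)/def2-SVP. The bond order of C3-O1 at the transition state, 0.29, and that of N2-C4, 0.29, are about the same. C3-O1 stands at 28% of its change in bond order at the transition state, and N2-C4 stands at 30% of its change in bond order. N2-C4 and C3-O1 are about equally far along at the transition state. Of the bonds already present, the saddle point has a bond order of 2.16 for C3-N8 at the transition state, a bond order of 1.52 for O1-C4 and a bond order of 1.39 for N8-N2.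

Where does this point lie on the path? The transition state is early, and the path has a single stage.

Which partner gives electrons? The gap from the HOMO of partner A to the LUMO of partner B at B3LYP-D3(BJ)/def2-SVP, 4.6 eV, is smaller than the gap from the HOMO of partner B to the LUMO of partner A at B3LYP-D3(BJ)/def2-SVP, 6.4 eV. At the saddle point, partner A has given up 0.13 e of charge at the transition state, and partner B has taken up 0.13 e of charge at the transition state.

How high is the barrier, and where does the step end? Unless something else is named, an energy here is a free energy (low modes after Grimme, 1 atm) at M06-2X/def2-TZVP on geometries from B3LYP-D3(BJ)/def2-SVP in the gas phase and a barrier is counted from the separated molecules. The climb comes out in the calculation as a barrier that comes to 24.3 kcal/mol in free energy (low modes after Grimme, 1 atm) above the separated molecules at M06-2X/def2-TZVP//B3LYP-D3(BJ)/def2-SVP in the gas phase. The step closes, as computed, with a reaction energy of -31.5 kcal/mol in free energy (low modes after Grimme, 1 atm) between the separate, relaxed molecules of the two sides at M06-2X/def2-TZVP//B3LYP-D3(BJ)/def2-SVP in the gas phase.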